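`C/[N:2]=[C:4](\c1ccccc1Cl)[O:3][C:1](C)=O`

Make N2-C1, break O3-C1, going by the drawing `C/[N:2]=[C:4](\c1ccccc1Cl)[O:3][C:1](C)=O>>C[N:2]([C:4](c1ccccc1Cl)=[O:3])[C:1](C)=O`. As drawn, from left to right, this step is a Mumm rearrangement. Notes on the reactant first. C4 is the hub: it carries an aryl ring with a chlorine ortho to the point of attachment, a double bond to N2 and a single bond to O3. N2 carries one methyl group. O3 links C4 to C1, the carbonyl carbon of an acetyl group, and C1 also carries a methyl group. In the reactant, N2 and C1 are connected only through C4 and O3. Now the bond changes: C1 passes from O3 to N2. The C4-O3 bond rises to a double bond, and the C4-N2 bond drops to a single bond. The product is an imide. N2 is now bonded to three carbons: its methyl carbon, C1 of the acetyl group and C4. C4 has become the carbonyl carbon of a chlorobenzoyl group, with O3 as its carbonyl oxygen. Neither structure carries a formal charge. One level serves throughout, B3LYP-D3(BJ)/def2-SVP, and the energies are electronic; a barrier is counted from the reactant at its lowest located minimum; the geometries are those optimised in the gas phase, and a solvent model enters by single-point energies on them. This step's barrier is 17.4 kcal/mol in a conductor-like polarizable continuum model of acetonitrile and 16.8 kcal/mol in the SMD (solvation model based on density) continuum model of acetonitrile, a shift of -0.6 kcal/mol with the change of model. Across the 155 steps counted in this class, eight of ten shifts lie from -0.8 kcal/mol to -0.3 kcal/mol, around a median of -0.5 kcal/mol; this step, itself counted, lies within that span. If a further step of this class is in question, the barrier in the conductor-like model of acetonitrile less 0.5 kcal/mol serves as the estimate of the one in the SMD model of acetonitrile, plus or minus 0.3 kcal/mol, the farthest that the span runs from its median; the margin speaks of the shift alone and leaves open whether either model is right; at 0.3 kcal/mol the margin is over half of the median's 0.5 kcal/mol: the rule says which way the barrier shifts rather than how far. For the step at hand, 17.4 kcal/mol less 0.5 kcal/mol gives 16.9 kcal/mol, beside 16.8 kcal/mol computed in the SMD model of acetonitrile, so that 0.1 kcal/mol lies between the two, inside the margin; without the 0.5 kcal/mol of the rule the gap is 0.6 kcal/mol.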